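Which groups sit on the reacting atoms of `O=[C:6]=[CH:4]/[CH:8]=[CH:5]\[CH:9]=[CH:3]/OC(F)(F)F>>O=[C:6]1[CH:4]=[CH:8][CH:5]=[CH:9][C@@H:3]1OC(F)(F)F`? C3 carries a trifluoromethoxy group, bound through its oxygen, and one hydrogen. C6 carries a doubly bonded oxygen and no hydrogen.

The step drawn here, read from left to right, is a six-electron ring closure of a dienylketene to a cyclohexa-2,4-dienone.

What is the molecule on the left? It is an open chain with a ketene at one end and the trifluoromethoxy group at the other. The chain runs C6, C4, C8, C5, C9, C3. C6 is doubly bonded to its oxygen and to C4, and further double bonds join C8 to C5 and C9 to C3.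

What is the molecule on the right? It is a six-membered ring of carbon atoms with a ketone. C6 is the ketone carbon. C3 now bears four different partners: hydrogen, the ether oxygen, C6 and C9. It is a stereocentre as drawn.

Which bonds are new, and which are gone? C6-C3 forms, and it closes the ring. No bond breaks outright. C6-C4 drops to a single bond, C8-C5 drops to a single bond, and C9-C3 drops to a single bond. C4-C8 rises to a double bond, and C5-C9 rises to a double bond.

The comparison is of electronic energies in the gas phase; one set of geometries, optimised at B3LYP-D3(BJ)/def2-SVP, serves both levels; reaction energies are differences between the minima at the two ends of the path.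

From M06-2X/def2-TZVP to ωB97M-V/def2-TZVP this step's reaction energy goes from -20.2 kcal/mol to -22.5 kcal/mol; that is a shift of -2.3 kcal/mol.

In this class, with 67 steps counted, the shift has its median at -2.0 kcal/mol; -2.4 kcal/mol to -1.8 kcal/mol holds eight of ten; this step is among those counted and lies inside that span.

On a further step of the class, its reaction energy at M06-2X/def2-TZVP less 2.0 kcal/mol stands for the one at ωB97M-V/def2-TZVP, give or take 0.4 kcal/mol, as far as that span reaches from the median; the margin is on the shift between the two levels alone, not on how accurate either level is.

For this step the rule yields -20.2 kcal/mol less 2.0 kcal/mol, that is -22.2 kcal/mol; at ωB97M-V/def2-TZVP the calculation gives -22.5 kcal/mol; the difference, 0.3 kcal/mol, is inside the margin.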